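Which groups sit at the reacting atoms of `COC(OC)/[CH:6]=[CH:4]/[CH2:9][N+:1](C)(C)[O-:8]>>COC(OC)[C@@H:6]([CH:4]=[CH2:9])[O:8][N:1](C)C`? On the left, N1 carries two methyl groups besides O8 and C9. C6 bears one hydrogen and a carbon with two methoxy groups, while C4 and C9 carry only hydrogens beyond their chain neighbours.

As drawn, from left to right, this step is a [2,3]-Meisenheimer rearrangement of an allylic amine oxide.

What are the charges in the reactant `COC(OC)/[CH:6]=[CH:4]/[CH2:9][N+:1](C)(C)[O-:8]`? N1 has a formal positive charge and O8, its neighbour, a formal negative charge. C6 and C4 share a trans double bond, and C9 joins C4 to N1.

Which bonds change? C6-O8 forms, and C9-N1 breaks. C6-C4 drops to a single bond, and C4-C9 rises to a double bond.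

What does the product `COC(OC)[C@@H:6]([CH:4]=[CH2:9])[O:8][N:1](C)C` look like? It has no formal charges. O8 now links N1 to C6, and C4 and C9 make up a vinyl group on C6, with C9 as its methylene end. C6 is a stereocentre, bearing hydrogen, O8, the vinyl group and the carbon with two methoxy groups.

Every barrier here is an electronic energy at B3LYP-D3(BJ)/def2-SVP; every structure stays as optimised in the gas phase; a solvent model changes the energy alone; as its zero a barrier has the reactant at its lowest located minimum.

The barrier of this step is 13.4 kcal/mol in a conductor-like polarizable continuum model of acetonitrile, 12.4 kcal/mol in the SMD (solvation model based on density) continuum model of acetonitrile; that makes a shift of -1.0 kcal/mol.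

Across the 43 steps counted in this class, eight of ten shifts lie from -1.5 kcal/mol to -0.8 kcal/mol, around a median of -1.0 kcal/mol; this step, itself counted, lies within that span.

When a further step of the class is taken up, its barrier in the conductor-like model of acetonitrile less 1.0 kcal/mol stands for the one in the SMD model of acetonitrile, in most cases within 0.5 kcal/mol (so far does the span reach from its median); what the margin covers is the shift's spread among the counted steps, not a model's error.

For the step at hand, 13.4 kcal/mol less 1.0 kcal/mol gives 12.4 kcal/mol, the very value computed in the SMD model of acetonitrile, to the tenth; had nothing been taken off, 1.0 kcal/mol would lie between the two.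

How often such an estimate holds was counted on some computed cases of the class; for further cases it may hold less often.

On the same geometries the more reliable ωB97M-V/def2-TZVP puts this step's gas-phase barrier 9.3 kcal/mol higher than B3LYP-D3(BJ)/def2-SVP does.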